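`C[C:5]#[N+:8][CH2-:3].CC(=O)[C:6](C)=[CH2:9]>>CC(=O)[C@@:6]1(C)[C:5](C)=[N:8][CH2:3][CH2:9]1`

`C[C:5]#[N+:8][CH2-:3].CCO[C:6](C)=[CH2:9]>>CCO[C@@:6]1(C)[C:5](C)=[N:8][CH2:3][CH2:9]1`

Taken from left to right as drawn, the one reaction is a 1,3-dipolar cycloaddition of a nitrile ylide to an alkene and so is the other.

The acetyl member and the ethoxy member share one left-hand partner, the nitrile ylide `C[C:5]#[N+:8][CH2-:3]`, and in both the alkene partner has a terminal methylene carbon, C9, doubly bonded to C6, which also carries a methyl group. Beside the ylide, the left-hand side of the acetyl member has `CC(=O)[C:6](C)=[CH2:9]`, and its right-hand side has the one cyclic product `CC(=O)[C@@:6]1(C)[C:5](C)=[N:8][CH2:3][CH2:9]1`. The ethoxy member has `CCO[C:6](C)=[CH2:9]` on the left-hand side and `CCO[C@@:6]1(C)[C:5](C)=[N:8][CH2:3][CH2:9]1` on the right-hand side. Each product holds a five-membered ring. In both reactions the right-hand side has two bonds that the left-hand side lacks: C5-C6 forms and C3-C9 forms, and these close the ring through C3, N8, C5, C6 and C9. C6-C9 drops to a single bond. The triple bond at N8 is a double bond in the ring, and the formal charges on N8 and C3 are gone. The one group changed is the substituent on C6: an acetyl group, bonded through its carbonyl carbon, in the acetyl member, and an ethoxy group, bonded through its oxygen, in the ethoxy member. On each side of both reactions this group is bonded directly to C6, an atom whose bonds change.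

The four reaction energies are electronic energies, computed at B3LYP-D3(BJ)/def2-SVP; a difference of 1.0 kcal/mol or less is too close to call; above that, the lower reaction energy is the more negative or less positive one; one definition serves both members: right-hand side less left-hand side, taken between the separate, relaxed molecules of the two sides; reactants and products keep their gas-phase structures, and the solvent model is applied to these in a single-point calculation.

In the gas phase the reaction energy of the acetyl member is -68.4 kcal/mol and that of the ethoxy member -65.2 kcal/mol; the acetyl member's reaction energy is the lower of the two, by 3.2 kcal/mol.

The acetyl member has a reaction energy of -68.1 kcal/mol in a conductor-like polarizable continuum model of acetonitrile, the ethoxy member one of -65.0 kcal/mol: a difference of 3.1 kcal/mol, and the acetyl member lies lower.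

The difference, the ethoxy member's reaction energy less the acetyl member's, is itself a reaction energy: that of a formal exchange, the ethoxy member's reaction run forwards and the acetyl member's run backwards.

Putting the conductor-like model of acetonitrile in place of the gas phase shifts the acetyl member's reaction energy by +0.3 kcal/mol and the ethoxy member's by +0.2 kcal/mol; the difference was +3.2 kcal/mol and becomes +3.1 kcal/mol: a change of 0.1 kcal/mol.

From 176 reactions of this class 149 pairs were formed and counted: a reaction energy shifts by 0.5 kcal/mol in the median, a difference by 0.4 kcal/mol (sizes only); eight in ten differences change by 0.6 kcal/mol at most; for the 115 pairs that can be ranked in the gas phase, the ranking in the conductor-like model of acetonitrile is the same in 111, reversed in none and too close to call in 4; this pair was itself counted.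

For a pair of the class that was not counted, carry the difference in the gas phase over unchanged; eight times out of ten the difference in the conductor-like model of acetonitrile lies within 0.6 kcal/mol of that; the lower member stays the lower in 111 of 115 pairs that can be ranked; the 0.4 kcal/mol of a difference compares with 0.5 kcal/mol for a reaction energy on its own: larger, though not double; the 0.6 kcal/mol reflects how the differences scatter, not how accurate the continuum model is.

For this pair the rule is off by 0.1 kcal/mol, a miss within the 0.6 kcal/mol that covers eight pairs in ten; the acetyl member stays the lower member, in the gas phase and in the conductor-like model of acetonitrile.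

How often such an estimate holds was counted on some computed cases of the class; for further cases it may hold less often.

With the geometries unchanged, a better level, ωB97M-V/def2-TZVP, gives gas-phase reaction energies of -75.5 kcal/mol for the acetyl member and -72.4 kcal/mol for the ethoxy member.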